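`CCC[B:5](CCC)[CH2:3][C:4]#[N:2]`

Boron B5 carries two propyl groups and C3, a methylene carbon. C3 is bonded to C4, and C4 is triply bonded to N2. So the cyano group sits right next to the carbon that bears boron. The reaction as drawn is `CCC[B:5](CCC)[CH2:3][C:4]#[N:2]>>CCC[B:5](CCC)[N:2]=[C:4]=[CH2:3]`.

As drawn, from left to right, this step is a 1,3 shift of boron from carbon to nitrogen in alpha-boryl nitriles.

I read off the changes. B5-N2 forms and B5-C3 breaks. C3-C4 rises to a double bond. C4-N2 is drawn as a double bond in the product. The propyl groups stay on B5 in the drawing.

How high should this climb be? The forecaster pictured a linear C3-C4-N2 unit at the start. It reasoned that this unit would have to bend before N2 could reach B5. It thought that the bending would cost extra energy. It argued that the nitrogen lone pair would be a weaker donor than an allyl pi bond. The forecaster concluded that the barrier would exceed that of an allyl shift.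

And the end of the step? The forecaster reasoned that turning the nitrile into a ketenimine would cost energy. It reasoned that the new boron-nitrogen bond would be stronger than the lost boron-carbon bond. It expected the nitrogen lone pair to donate into the empty boron orbital of the product. The forecaster concluded that these effects would nearly cancel and that the product would lie above the reactant.

Now I need numbers. The level is ωB97M-V/def2-TZVP//B3LYP-D3(BJ)/def2-SVP in the gas phase, the energies are given in electronic energy and a barrier is counted from the reactant at its lowest located minimum, unless something else is named. I start with the bare climb, and the calculation gives a 28.0 kcal/mol barrier above the reactant at its lowest located minimum, in electronic energy at ωB97M-V/def2-TZVP//B3LYP-D3(BJ)/def2-SVP in the gas phase. On the height of the saddle point, the blind forecast of 22.0 kcal/mol for the barrier in electronic energy above the reactant at its lowest located minimum at ωB97M-V/def2-TZVP//B3LYP-D3(BJ)/def2-SVP in the gas phase proved 6.0 kcal/mol too low.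

I take the kinds of energy one at a time. With zero-point energy in, I have a 28.2 kcal/mol barrier above the reactant at its lowest located minimum, in electronic energy with zero-point energy at ωB97M-V/def2-TZVP//B3LYP-D3(BJ)/def2-SVP in the gas phase. Enthalpy comes next, with a 27.4 kcal/mol barrier above the reactant at its lowest located minimum, in enthalpy at ωB97M-V/def2-TZVP//B3LYP-D3(BJ)/def2-SVP in the gas phase. The free energy brings a 29.9 kcal/mol barrier above the reactant at its lowest located minimum, in free energy (harmonic, 1 atm) at ωB97M-V/def2-TZVP//B3LYP-D3(BJ)/def2-SVP in the gas phase. Treating the low modes differently, I get a 29.3 kcal/mol barrier above the reactant at its lowest located minimum, in free energy (low modes after Grimme, 1 atm) at ωB97M-V/def2-TZVP//B3LYP-D3(BJ)/def2-SVP in the gas phase.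

One term needs defining. A standard state is the fixed reference, a pressure or a concentration, at which a free energy counts each species, and for a dissolved species that reference is a concentration. On that footing I have a 29.9 kcal/mol barrier above the reactant at its lowest located minimum, in free energy (harmonic, 1 M) at ωB97M-V/def2-TZVP//B3LYP-D3(BJ)/def2-SVP in the gas phase. The low-mode treatment there gives a 29.3 kcal/mol barrier above the reactant at its lowest located minimum, in free energy (low modes after Grimme, 1 M) at ωB97M-V/def2-TZVP//B3LYP-D3(BJ)/def2-SVP in the gas phase.

I keep the geometries and change the method. On the geometries optimised at B3LYP-D3(BJ)/def2-SVP, the saddle point's and those of the minima on both sides, the barrier in electronic energy above the reactant at its lowest located minimum in the gas phase comes to 27.8 kcal/mol at B3LYP-D3(BJ)/def2-SVP, 29.4 kcal/mol at B3LYP-D3(BJ)/def2-TZVP, 27.0 kcal/mol at M06-2X/6-311+G(d,p), 25.4 kcal/mol at PBE0-D3(BJ)/def2-SVP and 28.0 kcal/mol at ωB97M-V/def2-TZVP. I check each shift in turn. Set against B3LYP-D3(BJ)/def2-SVP, B3LYP-D3(BJ)/def2-TZVP//B3LYP-D3(BJ)/def2-SVP raises the barrier, counted from the reactant at its lowest located minimum, by 1.6 kcal/mol; both barriers are in electronic energy in the gas phase. Set against B3LYP-D3(BJ)/def2-SVP, M06-2X/6-311+G(d,p)//B3LYP-D3(BJ)/def2-SVP moves the barrier, counted from the reactant at its lowest located minimum, by 0.8 kcal/mol: the two values count as about the same; both barriers are in electronic energy in the gas phase. Set against B3LYP-D3(BJ)/def2-SVP, PBE0-D3(BJ)/def2-SVP//B3LYP-D3(BJ)/def2-SVP lowers the barrier, counted from the reactant at its lowest located minimum, by 2.4 kcal/mol; both barriers are in electronic energy in the gas phase.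

Where does the step lead? The path ends with a reaction energy of -0.3 kcal/mol between the minima at the two ends of the path, in electronic energy at ωB97M-V/def2-TZVP//B3LYP-D3(BJ)/def2-SVP in the gas phase. I also note a reaction energy of -7.5 kcal/mol between the minima at the two ends of the path, in electronic energy at B3LYP-D3(BJ)/def2-SVP in the gas phase. I finish the count with a reaction energy of 0.9 kcal/mol between the reactant and the product, each at its lowest located minimum, in electronic energy at ωB97M-V/def2-TZVP//B3LYP-D3(BJ)/def2-SVP in the gas phase. For the balance of the whole step, the blind forecast of 3.0 kcal/mol for the reaction energy in electronic energy between the reactant and the product, each at its lowest located minimum at ωB97M-V/def2-TZVP//B3LYP-D3(BJ)/def2-SVP in the gas phase proved 2.1 kcal/mol too high.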